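`C[C:6](OO)([C:4](=O)O)[CH2:2][NH2:7]`

Ring first: at the saddle point the reacting atoms C2, C4, C6 and N7 form a ring of four atoms, and the bonds that change are its four sides. The reaction as drawn: `C[C:6](OO)([C:4](=O)O)[CH2:2][NH2:7]>>O=[C:4](O)[NH2:7].C[C:6](OO)=[CH2:2]`. In this step, as in every member of its class, a carbon-nitrogen bond forms, a carbon-carbon bond breaks, a carbon-nitrogen bond breaks and a carbon-carbon single bond becomes a double bond; the members are steps that start from one molecule, all from two public data sets and recomputed here. The sorting looks at the changing bonds and at which of them share an atom, at nothing beyond in the molecule; the members hold up to 10 non-hydrogen atoms.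

Now the step itself. The reactant `C[C:6]([CH2:2][NH2:7])(OO)[C:4](=O)O` is one open-chain molecule built on C6, a carbon with four non-hydrogen neighbours: a methyl group, the hydroperoxy group through its inner oxygen, the carboxylic acid carbon C4, and the methylene carbon C2. C4 carries its carbonyl oxygen and its hydroxyl group and has no bond to nitrogen. C2 carries two hydrogens and the primary amino nitrogen N7, which has two hydrogens of its own and is linked to C4 only through C2 and C6. The four changes, by label: C4-N7 forms, C6-C4 breaks, C2-N7 breaks, and C6-C2 rises to a double bond. One molecule gives two. New in `[NH2:7][C:4](=O)O`, a carbamic acid, is the bond from C4 to N7: C4 now bears the carbonyl oxygen, the hydroxyl group and the amino group. New in `[CH2:2]=[C:6](C)OO` is the C6-C2 double bond, with C2 now a terminal methylene end and C6 bearing the methyl and hydroperoxy groups.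

In this class one molecule passes through the saddle point; level, geometries and harmonic frequencies: B3LYP-D3(BJ)/def2-SVP; an ideal gas, 298.15 K, 1 atm; barriers count from the minimum at the reactant end of the path. To reach a free energy of activation the electronic barrier is corrected for zero-point energy, for thermal enthalpy and, through minus the temperature times its change, for entropy. In free energy the barrier of this step reads 63.1 kcal/mol, in electronic energy 65.2 kcal/mol: they differ by the correction, -2.1 kcal/mol. 387 steps counted for the class: a median correction of -1.9 kcal/mol, four in five between -3.4 kcal/mol and -0.8 kcal/mol; this step's correction lies inside that range. Taking 1.9 kcal/mol off the electronic barrier of each of these steps gave the one in free energy to within 1.5 kcal/mol in at least four cases in five: the margin to keep. What the median correction gives here, 63.3 kcal/mol, misses the computed 63.1 kcal/mol by 0.2 kcal/mol: inside the margin.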